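Start with the drawing: `O=[C:7]1[CH2:4][C:8](Cl)=[C:3](Cl)[CH2:2][O:9]1>>O=[C:7]=[O:9].Cl[C:8](=[CH2:4])[C:3](Cl)=[CH2:2]`. C7 is the ester carbon, carrying the carbonyl oxygen and bonded to the ring oxygen O9 and to the methylene C4. The other methylene, C2, sits between O9 and C3. C8 and C3 each carry a chlorine and share the ring's carbon-carbon double bond. The ring has six atoms.

C4-C7 breaks and C2-O9 breaks. O9-C7 rises to a double bond, C4-C8 and C3-C2 each rise to a double bond, and C8-C3 drops to a single bond. So C7 leaves with its two oxygens as carbon dioxide, and the four remaining carbons stay behind as a diene with a chlorine on each inner carbon. The step drawn here, read from left to right, is a retro-hetero-Diels-Alder loss of carbon dioxide from a 3,6-dihydro-2-pyranone to a diene.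

The forecaster reasoned that both sigma bonds must stretch in a single transition state. It thought C2-O9 somewhat the easier one to lengthen, but it expected C4-C7 to resist as an ordinary carbon-carbon single bond. The forecaster reasoned that the great stability of carbon dioxide and the gained conjugation would outweigh the loss of two sigma bonds. The step should then run downhill in electronic energy.

How high is the climb? Energies are given in electronic energy at ωB97M-V/def2-TZVP//B3LYP-D3(BJ)/def2-SVP in the gas phase, unless something else is named, and a barrier is counted from the reactant at its lowest located minimum. The calculation gives a barrier in electronic energy above the reactant at its lowest located minimum at ωB97M-V/def2-TZVP//B3LYP-D3(BJ)/def2-SVP in the gas phase that comes to 47.9 kcal/mol. On that climb: the blind forecast of 38.0 kcal/mol for the barrier in electronic energy above the reactant at its lowest located minimum at ωB97M-V/def2-TZVP//B3LYP-D3(BJ)/def2-SVP in the gas phase was 9.9 kcal/mol too low.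

Now the kinds of energy, one at a time. Zero-point energy is the vibrational energy a molecule keeps even in its lowest state. Including it leaves a barrier in electronic energy with zero-point energy above the reactant at its lowest located minimum at ωB97M-V/def2-TZVP//B3LYP-D3(BJ)/def2-SVP in the gas phase that comes to 45.3 kcal/mol. The next rung is a barrier in enthalpy above the reactant at its lowest located minimum at ωB97M-V/def2-TZVP//B3LYP-D3(BJ)/def2-SVP in the gas phase that comes to 45.2 kcal/mol. Then comes a barrier in free energy (harmonic, 1 atm) above the reactant at its lowest located minimum at ωB97M-V/def2-TZVP//B3LYP-D3(BJ)/def2-SVP in the gas phase that comes to 45.8 kcal/mol, paired with a barrier in free energy (harmonic, 1 M) above the reactant at its lowest located minimum at ωB97M-V/def2-TZVP//B3LYP-D3(BJ)/def2-SVP in the gas phase that comes to 45.8 kcal/mol. The last pair is a barrier in free energy (low modes after Grimme, 1 atm) above the reactant at its lowest located minimum at ωB97M-V/def2-TZVP//B3LYP-D3(BJ)/def2-SVP in the gas phase that comes to 45.5 kcal/mol and a barrier in free energy (low modes after Grimme, 1 M) above the reactant at its lowest located minimum at ωB97M-V/def2-TZVP//B3LYP-D3(BJ)/def2-SVP in the gas phase that comes to 45.5 kcal/mol.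

Next, keep the geometries and swap the level. On the geometries optimised at B3LYP-D3(BJ)/def2-SVP, the saddle point's and those of the minima on both sides, the barrier in electronic energy above the reactant at its lowest located minimum in the gas phase comes to 42.2 kcal/mol at B3LYP-D3(BJ)/def2-SVP, 48.5 kcal/mol at M06-2X/6-311+G(d,p), 49.8 kcal/mol at M06-2X/def2-TZVP and 47.9 kcal/mol at ωB97M-V/def2-TZVP. As shifts, going from B3LYP-D3(BJ)/def2-SVP to M06-2X/6-311+G(d,p)//B3LYP-D3(BJ)/def2-SVP, in electronic energy in the gas phase, raises the barrier, counted from the reactant at its lowest located minimum, by 6.3 kcal/mol, and going from B3LYP-D3(BJ)/def2-SVP to M06-2X/def2-TZVP//B3LYP-D3(BJ)/def2-SVP, in electronic energy in the gas phase, raises the barrier, counted from the reactant at its lowest located minimum, by 7.5 kcal/mol.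

Solvent shifts go last. Going from the gas phase to a conductor-like polarizable continuum model of acetonitrile at B3LYP-D3(BJ)/def2-SVP, in electronic energy, lowers the barrier, counted from the reactant at its lowest located minimum, by 2.5 kcal/mol, and going from the gas phase to the SMD (solvation model based on density) continuum model of acetonitrile at B3LYP-D3(BJ)/def2-SVP, in electronic energy, lowers the barrier, counted from the reactant at its lowest located minimum, by 1.8 kcal/mol. Going from the gas phase to a conductor-like polarizable continuum model of toluene at B3LYP-D3(BJ)/def2-SVP, in electronic energy, lowers the barrier, counted from the reactant at its lowest located minimum, by 1.2 kcal/mol, and going from the gas phase to the SMD (solvation model based on density) continuum model of toluene at B3LYP-D3(BJ)/def2-SVP, in electronic energy, moves the barrier, counted from the reactant at its lowest located minimum, by 0.5 kcal/mol, which counts as about the same.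

Where does the step lead? It ends with a reaction energy in electronic energy between the minima at the two ends of the path at ωB97M-V/def2-TZVP//B3LYP-D3(BJ)/def2-SVP in the gas phase that comes to 0.2 kcal/mol. Next to it stands a reaction energy in electronic energy between the minima at the two ends of the path at B3LYP-D3(BJ)/def2-SVP in the gas phase that comes to 0.2 kcal/mol. The final entry is a reaction energy in electronic energy between the separate, relaxed molecules of the two sides at ωB97M-V/def2-TZVP//B3LYP-D3(BJ)/def2-SVP in the gas phase that comes to 1.0 kcal/mol. The blind forecast of -12.0 kcal/mol for the reaction energy in electronic energy between the separate, relaxed molecules of the two sides at ωB97M-V/def2-TZVP//B3LYP-D3(BJ)/def2-SVP in the gas phase was 13.0 kcal/mol too low.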